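`[CH:4]#[N+:7][S-:6].C[C:2](C)=[CH:8]CC#N>>C[C:2]1(C)[S:6][N:7]=[CH:4][C@H:8]1CC#N`

`CC[C:4]#[N+:7][S-:6].C[C:2](C)=[CH:8]CC#N>>CC[C:4]1=[N:7][S:6][C:2](C)(C)[C@H:8]1CC#N`

As drawn, from left to right, either reaction is a 1,3-dipolar cycloaddition of a nitrile sulfide to an alkene.

What stays the same in the hydrogen member and the ethyl member is the alkene and the set of bonds that change. In the alkene, C2 carries two methyl groups, and C8 carries one hydrogen and a cyanomethyl group, whose cyano end stays as drawn throughout. The other partner is a nitrile sulfide, a three-atom chain of C4, N7 and S6, drawn with a triple bond from C4 to N7, a positive charge on N7 and a negative charge on S6. In both members two new bonds form: C4-C8 joins the end carbon of the chain to the alkene carbon bearing the cyanomethyl group, and S6-C2 joins the sulfur to the carbon bearing the two methyl groups. C8-C2 drops to a single bond, and C4-N7 is drawn as a double bond in the product. The one group that changes stands on C4: a hydrogen in the hydrogen member, an ethyl group in the ethyl member. C4 gains a new bond, so the changed group stands directly on a reacting atom. Each product is a neutral five-membered ring of three carbons, one nitrogen and one sulfur. In that ring, the changed group stays on the carbon double-bonded to nitrogen, and the cyanomethyl group stands on the neighbouring ring carbon.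

A gap is called only where it is larger than 1.0 kcal/mol; either member's barrier starts from the separated molecules; the numbers compared are electronic energies in the gas phase; both levels use one set of geometries, optimised at B3LYP-D3(BJ)/def2-SVP.

For the hydrogen member the barrier at B3LYP-D3(BJ)/def2-SVP is 4.8 kcal/mol, for the ethyl member it is 5.8 kcal/mol: the two lie 1.0 kcal/mol apart, too close to call.

The barriers at B3LYP-D3(BJ)/def2-TZVP are 7.5 kcal/mol for the hydrogen member and 9.8 kcal/mol for the ethyl member, a gap of 2.3 kcal/mol with the hydrogen member as the lower.

The barriers move by +2.7 kcal/mol for the hydrogen member and by +4.0 kcal/mol for the ethyl member between B3LYP-D3(BJ)/def2-SVP and B3LYP-D3(BJ)/def2-TZVP; the gap, the ethyl member's barrier less the hydrogen member's, goes from +1.0 kcal/mol to +2.3 kcal/mol: a move of 1.3 kcal/mol.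

Across 522 counted pairs of 364 reactions in this class, a single barrier moves by a median of 2.7 kcal/mol, the gap of a pair by a median of 0.4 kcal/mol, signs left aside; eight of ten gaps stay within 0.8 kcal/mol; the order that is called at B3LYP-D3(BJ)/def2-SVP, in 284 pairs, stands at B3LYP-D3(BJ)/def2-TZVP in 254, is turned round in none and is too close to call in 30; this pair is among those counted.

Where a further pair of the class comes in, the gap at B3LYP-D3(BJ)/def2-SVP stands for the gap at B3LYP-D3(BJ)/def2-TZVP, give or take 0.8 kcal/mol in eight cases of ten; the barriers themselves move at least twice as far: 2.7 kcal/mol in the median against 0.4 kcal/mol; what is counted is what the change of level does to a pair's gap, not the error of either level.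

This pair's gap moves by 1.3 kcal/mol, beyond the allowance of 0.8 kcal/mol; the order of the two is too close to call at B3LYP-D3(BJ)/def2-SVP and called at B3LYP-D3(BJ)/def2-TZVP, with the hydrogen member the lower.

How often such an estimate holds was counted on some computed cases of the class; for further cases it may hold less often.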